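Which bonds have to be made and broken, and between which labelled atoms, in `C/[CH:8]=[CH:3]/[CH:2]=[CH:1]\[C:9](Oc1ccccc1)=[C:4]=O>>C[C@H:8]1[CH:3]=[CH:2][CH:1]=[C:9](Oc2ccccc2)[C:4]1=O`?

The step drawn here, read from left to right, is a six-electron ring closure of a dienylketene to a cyclohexa-2,4-dienone.

Take the bonds by their labels. C4-C8 is the new bond, and it closes the ring. No pair of bonded atoms comes apart; the change in the remaining bonds is one of bond order. C4-C9 drops to a single bond, as do C3-C8 and C1-C2, while C9-C1 rises to a double bond and C2-C3 does the same.

Now look at the molecule on the left. It is an open chain of carbons that ends in a ketene unit: C4 carries the oxygen through a double bond and is also double-bonded to C9. C9 bears a phenoxy group and is joined to C1. From C1 the chain runs through C2 and C3 to C8, which bears a methyl group and one hydrogen. Across C1-C2 the chain is drawn cis, with C3 and C9 on the same side. Across C3-C8 it is drawn trans, with the methyl group and C2 on opposite sides.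

The molecule on the right is an isomer of the one on the left, a six-membered carbon ring with a ketone in it. C4 is the carbonyl carbon of that ketone, bonded to the oxygen, C9 and C8. C8 has four single bonds, to the methyl group, its hydrogen, C3 and C4, and it is drawn with a defined configuration, as a stereocentre that the open chain lacks.

Reaction energies are differences between the reactant and the product, each at its lowest located minimum; one set of geometries, optimised at B3LYP-D3(BJ)/def2-SVP, serves both levels; the comparison is of electronic energies in the gas phase.

From M06-2X/def2-TZVP to ωB97M-V/def2-TZVP this step's reaction energy goes from -32.7 kcal/mol to -34.5 kcal/mol: a shift of -1.8 kcal/mol.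

In this class, with 127 steps counted, the median shift is -2.3 kcal/mol and eight of ten fall between -3.1 kcal/mol and -1.8 kcal/mol; this step is among those counted and lies at the upper end of that span.

For a further step in this class, the estimate of the reaction energy at ωB97M-V/def2-TZVP is the value at M06-2X/def2-TZVP less 2.3 kcal/mol, usually to within 0.8 kcal/mol, as far as that span reaches from the median; the margin is on the shift between the two levels alone, not on how accurate either level is.

This step by the rule: -32.7 kcal/mol less 2.3 kcal/mol comes to -35.0 kcal/mol; the value computed at ωB97M-V/def2-TZVP is -34.5 kcal/mol, a gap of 0.5 kcal/mol, inside the margin.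

How often such an estimate holds was counted on some computed cases of the class; for further cases it may hold less often.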